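`c1ccc(Oc2cnc[c:5]([N:3]=[N+:8]=[N-:7])[n:2]2)cc1`

Before anything else, look at the structure and tell me what sits next to what. C5 is a carbon of a six-membered ring with two nitrogen atoms, and it carries an azide group through N3, with N8 in the middle of the chain and N7 at its end. Right beside C5 in the ring stands N2, and the other neighbour of N2 is the ring carbon that bears the phenoxy group. Here is the reaction as drawn: `c1ccc(Oc2cnc[c:5]([N:3]=[N+:8]=[N-:7])[n:2]2)cc1>>c1ccc(Oc2cnc[c:5]3[n:3][n:8][n:7][n:2]23)cc1`. What changes? The end of the chain bonds to the ring nitrogen: the N2-N7 bond forms. The product holds a five-membered ring fused to the six-membered one, and the phenoxy group stays where it was. The step drawn here, read from left to right, is an azide-tetrazole ring closure.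

The saddle point and the minima on both sides were optimised at B3LYP-D3(BJ)/def2-SVP in the gas phase, and every other level you meet today is a single point on those structures. So what is open? How high is the barrier at each level? What reaction energy does each level give? And how far does each barrier lie from the value at the level of the optimisation?

The setting, unless another is named: electronic energy, B3LYP-D3(BJ)/def2-SVP, the gas phase, with a barrier measured from the reactant at its lowest located minimum. Where do we start? The closure of N2-N7 faces a barrier of 24.7 kcal/mol above the reactant at its lowest located minimum, in electronic energy at B3LYP-D3(BJ)/def2-SVP in the gas phase. Now the dispersion term comes off, and the saddle point carries a barrier of 26.3 kcal/mol above the reactant at its lowest located minimum, in electronic energy at B3LYP/def2-SVP//B3LYP-D3(BJ)/def2-SVP in the gas phase. Next in line stands a barrier of 24.6 kcal/mol above the reactant at its lowest located minimum, in electronic energy at PBE0-D3(BJ)/def2-SVP//B3LYP-D3(BJ)/def2-SVP in the gas phase. The same pairing with the second basis set brings a barrier of 23.2 kcal/mol above the reactant at its lowest located minimum, in electronic energy at PBE0-D3(BJ)/def2-TZVP//B3LYP-D3(BJ)/def2-SVP in the gas phase. What of the two levels left? One of them brings a barrier of 26.7 kcal/mol above the reactant at its lowest located minimum, in electronic energy at M06-2X/def2-TZVP//B3LYP-D3(BJ)/def2-SVP in the gas phase. The other brings a barrier of 24.2 kcal/mol above the reactant at its lowest located minimum, in electronic energy at ωB97X-D/6-311+G(d,p)//B3LYP-D3(BJ)/def2-SVP in the gas phase.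

Now go to the other end of the path: where does the product stand? Take the levels in the same order, and you begin with a reaction energy that comes to 9.7 kcal/mol between the reactant and the product, each at its lowest located minimum, in electronic energy at B3LYP-D3(BJ)/def2-SVP in the gas phase. With the dispersion term off, you read a reaction energy that comes to 10.6 kcal/mol between the reactant and the product, each at its lowest located minimum, in electronic energy at B3LYP/def2-SVP//B3LYP-D3(BJ)/def2-SVP in the gas phase. Then comes a reaction energy that comes to 5.5 kcal/mol between the reactant and the product, each at its lowest located minimum, in electronic energy at PBE0-D3(BJ)/def2-SVP//B3LYP-D3(BJ)/def2-SVP in the gas phase. The second basis set brings a reaction energy that comes to 3.6 kcal/mol between the reactant and the product, each at its lowest located minimum, in electronic energy at PBE0-D3(BJ)/def2-TZVP//B3LYP-D3(BJ)/def2-SVP in the gas phase. The next entry is a reaction energy that comes to 5.9 kcal/mol between the reactant and the product, each at its lowest located minimum, in electronic energy at M06-2X/def2-TZVP//B3LYP-D3(BJ)/def2-SVP in the gas phase. The last is a reaction energy that comes to 4.7 kcal/mol between the reactant and the product, each at its lowest located minimum, in electronic energy at ωB97X-D/6-311+G(d,p)//B3LYP-D3(BJ)/def2-SVP in the gas phase.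

Now lay each barrier against the level of the optimisation. What does the dispersion term do? At B3LYP-D3(BJ)/def2-SVP, in electronic energy, the D3(BJ) dispersion term lowers the barrier, counted from the reactant at its lowest located minimum, by 1.6 kcal/mol. And the next level in the order? Going from B3LYP-D3(BJ)/def2-SVP to PBE0-D3(BJ)/def2-SVP//B3LYP-D3(BJ)/def2-SVP, in electronic energy in the gas phase, moves the barrier, counted from the reactant at its lowest located minimum, by 0.1 kcal/mol: the two values count as about the same. What about the second basis set? Going from B3LYP-D3(BJ)/def2-SVP to PBE0-D3(BJ)/def2-TZVP//B3LYP-D3(BJ)/def2-SVP, in electronic energy in the gas phase, lowers the barrier, counted from the reactant at its lowest located minimum, by 1.5 kcal/mol. Which way does the next one go? Going from B3LYP-D3(BJ)/def2-SVP to M06-2X/def2-TZVP//B3LYP-D3(BJ)/def2-SVP, in electronic energy in the gas phase, raises the barrier, counted from the reactant at its lowest located minimum, by 2.0 kcal/mol. And the last? Going from B3LYP-D3(BJ)/def2-SVP to ωB97X-D/6-311+G(d,p)//B3LYP-D3(BJ)/def2-SVP, in electronic energy in the gas phase, moves the barrier, counted from the reactant at its lowest located minimum, by 0.5 kcal/mol: the two values count as about the same.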